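Which bonds have to break and which have to change their order in `C[C:2]1=[C:7](F)[N:9](C)[C:1](=[O:8])[C:3]1=O>>C[C:2](/[C:7](F)=[N:9]/C)=[C:3]=O.[C-:1]#[O+:8]`, with N9-C1 and C1-C3 as the two that break, and where does the barrier of this step stand among its like? The step drawn here, read from left to right, is a loss of carbon monoxide from a pyrrole-2,3-dione to an imidoylketene.

The bonds N9-C1 and C1-C3 break, and both of them end at C1. No new bond joins atoms that were apart. Four further bonds change their order: N9-C7, C1-O8, C3-C2 and C2-C7. The step has one reactant and two products.

The reactant is a five-membered ring of C2, C7, N9, C1 and C3. C1 carries O8 as a carbonyl oxygen and is bonded to N9 and to C3. C3 carries another carbonyl oxygen and is bonded to C2, so the two carbonyl groups stand on neighbouring ring atoms. C2 bears a methyl group and is joined to C7 by the ring's carbon-carbon double bond. C7 bears the fluorine and is bonded to N9, and N9 bears a methyl group of its own.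

With both of its ring bonds gone, C1 departs with O8 as carbon monoxide. C1-O8, a double bond in the reactant, is drawn there as a triple bond, with the formal negative charge on C1 and the formal positive charge on O8. The other product is an open chain. N9-C7 rises to a double bond, and N9 now bears C7 and its methyl group alone. C2-C7 drops to a single bond, and C7 keeps the fluorine. C3-C2 rises to a double bond, and C3 now stands between two double bonds, one to C2 and one to its oxygen.

Gas phase, electronic energies, barriers from the reactant at its lowest located minimum; the geometries come from B3LYP-D3(BJ)/def2-SVP. The barrier of this step: 40.6 kcal/mol at B3LYP-D3(BJ)/def2-SVP; 35.7 kcal/mol at B3LYP-D3(BJ)/def2-TZVP; the move, -4.9 kcal/mol. For that change the class's median is -5.1 kcal/mol over 125 steps computed alike; eight of ten lie between -5.6 kcal/mol and -4.6 kcal/mol; this step lies inside that span. The barrier at B3LYP-D3(BJ)/def2-SVP with the class's median added came within 0.5 kcal/mol of the barrier at B3LYP-D3(BJ)/def2-TZVP in eight of ten or more of these steps: allow for as much on a next step of the class. For this step too the sum came within the allowance: 35.5 kcal/mol, 0.2 kcal/mol from its barrier at B3LYP-D3(BJ)/def2-TZVP; taken as it is, the barrier at B3LYP-D3(BJ)/def2-SVP misses that at B3LYP-D3(BJ)/def2-TZVP by 4.9 kcal/mol; this step is itself among the 125 steps counted.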